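In `O=[C:8]1[CH2:5][CH:7]=[CH:4][C@H:1](c2ccco2)[O:6]1>>O=[C:8]=[O:6].c1coc(/[CH:1]=[CH:4]/[CH:7]=[CH2:5])c1` two bonds have to break, C5-C8 and C1-O6, and no bond forms between atoms that were apart. What is made are double bonds: C5-C7 rises to a double bond, C4-C1 rises to a double bond and O6-C8 rises to a double bond, while C7-C4 drops to a single bond.

Which ring is being taken apart? The reactant `O=[C:8]1[CH2:5][CH:7]=[CH:4][C@H:1](c2ccco2)[O:6]1` is a cyclic ester with six ring atoms: going round, O6, C8, C5, C7, C4, C1 and back to O6. C8 carries the carbonyl oxygen, C5 is a methylene group between C8 and the alkene carbon C7, C7 and C4 share the ring's double bond, and C1 is a stereocentre bearing one hydrogen and the furan ring.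

What leaves the ring? C8 ends up with two doubly bonded oxygens, O6 and the carbonyl oxygen, and this fragment is carbon dioxide, `O=C=O`.

What stays behind? The four carbons C1, C4, C7 and C5 remain linked as a chain, and with the furan ring they make the diene `[CH2:5]=[CH:7]/[CH:4]=[CH:1]/c1ccco1`. C5 is now a terminal methylene group, C7-C4 is the single bond between the two double bonds, and C1 is the carbon that carries the furan ring. C1 is no longer a stereocentre, and the C4-C1 double bond is drawn trans. None of the furan ring's bonds stands among those that change. One molecule goes in and two come out.

How high is the barrier to this fragmentation?

Energies are electronic, at B3LYP-D3(BJ)/def2-SVP; the barrier is counted from the minimum at the reactant end of the path; each number in a solvent rests on single points at the gas-phase geometries and is set against the gas phase; 0.5 kcal/mol or less counts as about the same.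

The calculation finds a barrier of 27.4 kcal/mol in the gas phase.

For acetonitrile, the conductor-like model lowers the barrier by 5.5 kcal/mol; SMD lowers it by 4.4 kcal/mol.

For toluene, the conductor-like model lowers the barrier by 2.8 kcal/mol; SMD lowers it by 2.0 kcal/mol.

Acetonitrile leaves the barrier 2.7 kcal/mol below where toluene leaves it, both in the conductor-like model.

By charge is meant the IAO charge.

The labelled atoms are C1, C4, C5, C7, C8 and O6, the ring atoms of the cyclic ester as drawn: C5-C8 and C1-O6 break, C5-C7, C4-C1 and O6-C8 each rise to a double bond, and C7-C4 drops to a single bond.

At the transition state the labelled atoms bear about as much charge, signs aside, as at the reactant end of the path.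

Of every 100 steps computed alike whose labelled atoms bear about as much charge, signs aside, at the transition state, acetonitrile in the conductor-like model lowers the barrier in 51, leaves it about the same in 33 and raises it in 16: this step is one of the 51 with the lower barrier; in SMD acetonitrile lowers this step's barrier. On the same geometries the more reliable ωB97M-V/def2-TZVP gives this step a gas-phase barrier of 35.4 kcal/mol.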